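`C=C/[CH:5]=[C:9](CC)\[CH:4]=[CH:8]/[CH3:6]>>C=C[CH2:5]/[C:9](CC)=[CH:4]\[CH:8]=[CH2:6]`

`C=C/[CH:5]=[C:9](Oc1ccccc1)\[CH:4]=[CH:8]/[CH3:6]>>C=C[CH2:5]/[C:9](Oc1ccccc1)=[CH:4]\[CH:8]=[CH2:6]`

Read from left to right, both reactions drawn here are of one class: each is a [1,5]-sigmatropic hydrogen shift.

The two structures differ at one place: C9 bears an ethyl group in the ethyl member and a phenoxy group, joined through its oxygen, in the phenoxy member. The rest of the drawing is common to both. Each reactant is an open chain of seven carbon atoms with three conjugated double bonds: a vinyl group sits on C5, C5 is double-bonded to C9, C9 is joined to C4, C4 is double-bonded to C8, and C8 carries the methyl carbon C6. H6 is one of the three hydrogens on C6. In both reactions H6-C5 forms and H6-C6 breaks, across the five-carbon stretch C6, C8, C4, C9, C5. Along that stretch, C6-C8 and C4-C9 each rise to a double bond, while C8-C4 and C9-C5 each drop to a single bond. The changed group stands on C9, next to C5, the atom that takes up H6. Each product has C5 as a methylene carbon between the vinyl group and C9, and a conjugated diene running from C9 through C4 and C8 to the terminal carbon C6.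

A gap is called only where it is larger than 1.0 kcal/mol; the barriers are told at B3LYP-D3(BJ)/def2-SVP, in the gas phase, all of them; the two barriers have one kind of zero: the reactant at its lowest located minimum; each structure is optimised at B3LYP-D3(BJ)/def2-SVP, and the harmonic frequencies are computed on it at the same level; 298.15 K and 1 atm, ideal gas, are the conditions of the free energies.

The ethyl member comes to a barrier of 37.6 kcal/mol in electronic energy, the phenoxy member to one of 37.3 kcal/mol; with 0.3 kcal/mol between the two, the barriers are too close to call.

In free energy one finds a barrier of 35.4 kcal/mol for the ethyl member and of 37.1 kcal/mol for the phenoxy member: the ethyl member has the lower one, by 1.7 kcal/mol.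

With the change of the kind of energy the ethyl member's barrier moves by -2.2 kcal/mol and the phenoxy member's by -0.2 kcal/mol; the gap, the phenoxy member's barrier less the ethyl member's, goes from -0.3 kcal/mol to +1.7 kcal/mol: a move of 2.0 kcal/mol.

Among 146 counted pairs that 105 reactions of the class form, barriers move by 1.7 kcal/mol in the median, gaps by 0.3 kcal/mol, each taken without its sign; in eight of ten pairs the gap moves by 0.8 kcal/mol at most; of the 58 pairs whose gap is called in electronic energy, the order is kept in free energy by 53, turned round by none and too close to call for 5; this pair is one of those counted.

As for a further pair of this class, the gap in electronic energy stands for the gap in free energy, give or take 0.8 kcal/mol in eight cases of ten; a single barrier is another matter: its median move, 1.7 kcal/mol, is at least twice the gap's, 0.3 kcal/mol; what is counted is how the change of the kind of energy carries through a pair, not the error of the harmonic treatment.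

This pair's gap moves by 2.0 kcal/mol, beyond the 0.8 kcal/mol that eight of ten keep; too close to call in electronic energy, the pair's order is called in free energy: the ethyl member has the lower barrier.

How often such an estimate holds was counted on some computed cases of the class; for further cases it may hold less often.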